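`C[C:7]([O:4][CH2:8][C:3](c1ccco1)=[CH2:1])=[S:5]`

I start with the ring of six atoms in which the bonds change: S5, C7, O4, C8, C3 and C1. Here is the step as drawn: `C[C:7]([O:4][CH2:8][C:3](c1ccco1)=[CH2:1])=[S:5]>>C[C:7](=[O:4])[S:5][CH2:1][C:3](c1ccco1)=[CH2:8]`. Left side. C7 carries a methyl group, is doubly bonded to S5 and singly bonded to O4. O4 is joined to the methylene carbon C8. C8 is joined to C3. C3 carries the furan ring and is doubly bonded to the methylene end C1. S5 and C1 have no bond between them, so the ring is open at that gap. Right side. S5 now stands between C7 and C1. O4 is doubly bonded to C7 and has lost C8. C3 still carries the furan ring, and its double bond now goes to C8.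

I commit to the bookkeeping. S5-C1 forms. O4-C8 breaks. C7-O4 rises to a double bond. S5-C7 drops to a single bond. C8-C3 rises to a double bond. C3-C1 drops to a single bond. I walk the ring once more to check it: S5 to C7, C7 to O4, O4 to C8, C8 to C3, C3 to C1, and C1 back to S5 through the new bond. The methyl group stays on C7 and the furan ring stays on C3. Nothing else in the molecule is drawn differently. As drawn, from left to right, this step is a concerted [3,3] rearrangement of an O-allylic thiono compound to the S-allylic thiolo compound.

I follow the path next, from the reactant end to the product end. I fix my scales for that. Bond orders are Wiberg bond orders in the IAO basis. The level here is B3LYP-D3(BJ)/def2-SVP in the gas phase and the kind of energy electronic energy, save where another is named; a barrier is measured from the minimum at the reactant end of the path.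

Where does the transition state lie? The transition state is reached at 37% of the stretch of the path in which the bonds change. Early or late is judged here by the bond orders: on average the two forming and breaking bonds have come 42% of their way at the transition state (early under 40%, late over 60%), which makes it central; the place on the way, in per cent of the stretch, is a second measure. At that saddle point the ring has the chair shape. The path runs in one stage.

How high is that transition state? The calculation gives a 29.5 kcal/mol barrier at B3LYP-D3(BJ)/def2-SVP in the gas phase, in electronic energy, above the minimum at the reactant end of the path. Beside it stands a 34.1 kcal/mol barrier at ωB97M-V/def2-TZVP//B3LYP-D3(BJ)/def2-SVP in the gas phase, in electronic energy, above the minimum at the reactant end of the path.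

What do S5-C1 and O4-C8 look like beyond the transition state? Once 52% of the stretch of the path in which the bonds change lies behind, the electronic energy at B3LYP-D3(BJ)/def2-SVP in the gas phase has come to 26.6 kcal/mol above the minimum at the reactant end of the path; S5-C1 measures 2.39 Å (bond order 0.55), O4-C8 measures 2.02 Å (0.25). I keep my eye on the same atoms, S5 and C1, O4 and C8. Once 95% of that stretch lies behind, the energy has come to 6.4 kcal/mol; S5-C1 measures 1.99 Å (bond order 0.90), O4-C8 measures 2.39 Å (0.04).

The point at 95% of that stretch is not the path's end: its energy stands 20.1 kcal/mol above the minimum at the product end of the path. The step comes out with a -13.7 kcal/mol reaction energy at B3LYP-D3(BJ)/def2-SVP in the gas phase, in electronic energy, between the minima at the two ends of the path.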